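What barrier does the step `C/[N+:7]([CH2-:4])=[CH:8]/C#N.N#C[C:2](C#N)=[CH2:3]>>C[N:7]1[CH2:4][CH2:3][C:2](C#N)(C#N)[C@H:8]1C#N` have, and where does it stand among the steps of its class? In the azomethine ylide, C8 bears one cyano group and one hydrogen and is joined by a double bond to N7. N7 carries the formal positive charge and a methyl group, and its third neighbour is C4, a methylene end with the formal negative charge. In the alkene, C2 bears two cyano groups and no hydrogen, C3 is a methylene end, and a double bond joins the two. Of the four carbons that react, C8 and C2 carry cyano groups, while C4 and C3 carry only hydrogens beside their bonds to the rest of each molecule. As drawn, from left to right, this step is a 1,3-dipolar cycloaddition of an azomethine ylide to an alkene. Two bonds form between the two molecules. C8-C2 joins the ylide carbon that bears one cyano group to the alkene carbon that bears two. C4-C3 joins the two methylene ends. C2-C3 drops to a single bond. The three cyano groups stay as drawn, with none of their bonds on the list of changes. The product holds one new ring of five atoms, made up of N7, C4, C3, C2 and C8, with no double bond inside it and no formal charge left on any atom. In this ring C2 bears both cyano groups, C8 is a stereocentre drawn in one configuration with its cyano group and hydrogen, and N7 keeps its methyl group and now has three single bonds. Geometries from B3LYP-D3(BJ)/def2-SVP; on them electronic energies in the gas phase, barriers from the complex of the two partners. Counted from the separated molecules this step's barrier at B3LYP-D3(BJ)/def2-SVP is negative, -10.5 kcal/mol: the two first bind to a complex 10.6 kcal/mol below them, and the saddle point still lies below where they started; so the barriers here count from that complex. Keep basis-set superposition in mind: with a double-zeta basis, partners that sit close use each other's basis functions, so the complex and the saddle point both come out a few kcal/mol too low relative to the separated molecules. 0.1 kcal/mol at B3LYP-D3(BJ)/def2-SVP, 0.7 kcal/mol at B3LYP-D3(BJ)/def2-TZVP: this step's barrier moves by +0.6 kcal/mol between the two. Over 308 steps of the class, computed alike, that change has a median of +1.4 kcal/mol; its middle eight tenths run from +0.8 kcal/mol to +1.9 kcal/mol: this step lies under the lower end of that span. For a next step of this class computed alike: add the class's median to the barrier at B3LYP-D3(BJ)/def2-SVP and allow for 0.6 kcal/mol: in eight of ten or more of these steps the sum lay that near the barrier at B3LYP-D3(BJ)/def2-TZVP. On this step itself 0.1 kcal/mol with the median added gives 1.5 kcal/mol, 0.8 kcal/mol from the 0.7 kcal/mol at B3LYP-D3(BJ)/def2-TZVP: outside that allowance; without the median added the miss is 0.6 kcal/mol; this step is one of the 308 steps counted.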